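Read from the drawn structure `CN(C)[C:6](=[CH2:8])[O:4][CH2:7]/[CH:5]=[CH:2]/C1CC1`, the reacting atoms form a chain: the methylene carbon C8 is doubly bonded to C6, C6 is singly bonded to O4, O4 to the methylene C7, C7 to C5, and C5 is doubly bonded to C2. C6 also bears the dimethylamino group, and C2 bears a cyclopropyl ring, a ring of three carbons. The two ends of the chain, C8 and C2, are not bonded in the starting material.

In the product `CN(C)[C:6]([CH2:8][C@H:2](C1CC1)[CH:5]=[CH2:7])=[O:4]` they are. C8-C2 forms and O4-C7 breaks. C6-O4 rises to a double bond, which leaves C6 as the carbonyl carbon of a dimethylamide group, and C7-C5 rises to a double bond, which gives a terminal vinyl group. C8-C6 drops to a single bond and C5-C2 drops to a single bond. C2 becomes a stereocentre that holds the cyclopropyl ring, the vinyl group and the methylene C8. At the saddle point the reacting atoms form a ring of six atoms, and the shape located for it is a boat.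

How high is the barrier of this step, and how does the number depend on the level at which it is evaluated? A convention is needed here: the level is B3LYP-D3(BJ)/def2-SVP in the gas phase and the energies are given in electronic energy, unless something else is named; a barrier is counted from the reactant at its lowest located minimum. The saddle point and the minima on both sides were optimised at that level, and every other level enters as a single point on those structures.

The shifts are taken before the barriers. The dispersion term has its own entry: at B3LYP-D3(BJ)/def2-SVP, in electronic energy, the D3(BJ) dispersion term lowers the barrier, counted from the reactant at its lowest located minimum, by 5.9 kcal/mol. What does a change of basis set alone do to the number? In the calculation, going from B3LYP-D3(BJ)/def2-SVP to B3LYP-D3(BJ)/def2-TZVP//B3LYP-D3(BJ)/def2-SVP, in electronic energy in the gas phase, moves the barrier, counted from the reactant at its lowest located minimum, by 0.7 kcal/mol, which counts as about the same. What happens when both parts of the level's name are exchanged? For this saddle point, going from B3LYP-D3(BJ)/def2-SVP to ωB97X-D/def2-TZVP//B3LYP-D3(BJ)/def2-SVP, in electronic energy in the gas phase, raises the barrier, counted from the reactant at its lowest located minimum, by 6.3 kcal/mol.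

The barriers themselves can now be set side by side: keeping the structures of the saddle point and of the minima on both sides as B3LYP-D3(BJ)/def2-SVP gave them, the barrier in electronic energy above the reactant at its lowest located minimum in the gas phase is 21.2 kcal/mol at B3LYP-D3(BJ)/def2-SVP, 27.0 kcal/mol at B3LYP/def2-SVP, 20.5 kcal/mol at B3LYP-D3(BJ)/def2-TZVP and 27.5 kcal/mol at ωB97X-D/def2-TZVP.

The reaction energies are a separate matter. The geometry's own level yields a reaction energy in electronic energy between the separate, relaxed molecules of the two sides at B3LYP-D3(BJ)/def2-SVP in the gas phase that comes to -30.6 kcal/mol. With the dispersion term left out, the single points give a reaction energy in electronic energy between the separate, relaxed molecules of the two sides at B3LYP/def2-SVP//B3LYP-D3(BJ)/def2-SVP in the gas phase that comes to -27.7 kcal/mol. The next level in the series provides a reaction energy in electronic energy between the separate, relaxed molecules of the two sides at B3LYP-D3(BJ)/def2-TZVP//B3LYP-D3(BJ)/def2-SVP in the gas phase that comes to -29.1 kcal/mol. The remaining level returns a reaction energy in electronic energy between the separate, relaxed molecules of the two sides at ωB97X-D/def2-TZVP//B3LYP-D3(BJ)/def2-SVP in the gas phase that comes to -31.3 kcal/mol.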